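`C[N-:1][N+:9]#[C:8]C(F)(F)F.C[C:2](C)=[CH2:5]`

I start with the drawings. One molecule is `C[N-:1][N+:9]#[C:8]C(F)(F)F`. It has a methyl group on N1, a trifluoromethyl group on C8, and N9 between them. The other molecule is an alkene with a bare methylene end, C5, and a substituted end, C2. In the methyl member that alkene is `[CH2:5]=[C:2](C)C`, with two methyl groups on C2. In the nitro member it is `[CH2:5]=[C:2](C)[N+](=O)[O-]`, with one methyl group and one nitro group on C2. I note where the bonds must go. C8-C5 forms. N1-C2 forms. The product of the methyl member, `C[N:1]1[N:9]=[C:8](C(F)(F)F)[CH2:5][C:2]1(C)C`, has a five-membered ring of N1, N9, C8, C5 and C2. That fixes the position of the change. It sits on C2 itself, an atom that gains a bond.

What should the change do? The forecaster reasoned that the first molecule would act as a nucleophilic dipole and would feed its filled frontier orbital into the empty orbital of the alkene. It thought the trifluoromethyl group on C8 would temper that donation, and it judged that the nitrogen end would still carry substantial electron density. The forecaster expected the two methyl groups on C2 to give a poor orbital match. It reasoned that the nitro group would pull the empty orbital down and polarize the double bond toward attack of C8 at C5. The forecaster concluded that the nitro member should have the lower barrier. It guessed a size for the gap between the two barriers as well.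

What follows is electronic energy at ωB97M-V/def2-TZVP on geometries from B3LYP-D3(BJ)/def2-SVP in the gas phase wherever nothing else is named, with each barrier counted from the separated molecules. As to the order of the two members, the blind forecast that the nitro member would have the lower barrier holds: the barrier in electronic energy above the separated molecules at ωB97M-V/def2-TZVP//B3LYP-D3(BJ)/def2-SVP in the gas phase for the nitro member, 0.9 kcal/mol, is lower than that for the methyl member, 6.8 kcal/mol. The blind forecast of 4.0 kcal/mol for the gap by which the nitro member would lie below the other, both barriers taken in electronic energy above the separated molecules at ωB97M-V/def2-TZVP//B3LYP-D3(BJ)/def2-SVP in the gas phase, came out 1.9 kcal/mol too small, which counts as a hit. From the methyl member to the nitro member, the barrier in electronic energy above the separated molecules at ωB97M-V/def2-TZVP//B3LYP-D3(BJ)/def2-SVP in the gas phase of the nitro member lies 5.9 kcal/mol below that of the methyl member. I want the same pair once more. The barrier in electronic energy above the separated molecules at B3LYP-D3(BJ)/def2-SVP in the gas phase for the nitro member, -4.9 kcal/mol, is lower than that for the methyl member, 2.1 kcal/mol.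

Where does the step end? The reaction energy in electronic energy between the separate, relaxed molecules of the two sides at ωB97M-V/def2-TZVP//B3LYP-D3(BJ)/def2-SVP in the gas phase for the methyl member, -74.9 kcal/mol, and that for the nitro member, -75.4 kcal/mol, are about the same.

Now I go to the transition states. Bond orders are Wiberg bond orders in the IAO basis and charges are IAO charges, at B3LYP-D3(BJ)/def2-SVP. How far have the two forming bonds come? The mean share of their change in bond order that the two forming bonds have made at the transition state of the methyl member, 20%, and that at the transition state of the nitro member, 19%, are about the same. I commit to that reading of position: the transition state is early in both members. How evenly do the bonds change? The synchronicity at the transition state of the methyl member, 0.72, is larger than that at the transition state of the nitro member, 0.64.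

Next I walk around the reacting atoms. I begin at C2, the atom that carries the change. There, the charge on C2 at the transition state of the nitro member, 0.04 e, is more negative than that at the transition state of the methyl member, 0.07 e. N1 is the atom that closes onto C2. At this atom, the charge on N1 at the transition state of the methyl member, -0.21 e, is more negative than that at the transition state of the nitro member, -0.16 e. I cross over to the other new bond and take C8. Here, the charge on C8 at the transition state of the methyl member, -0.08 e, is more negative than that at the transition state of the nitro member, -0.05 e. C5 remains, the methylene end of the alkene. For this atom, the charge on C5 at the transition state of the nitro member, -0.26 e, is more positive than that at the transition state of the methyl member, -0.31 e. Does the barrier go along with the charge on C5?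

In this pair the lower barrier in electronic energy above the separated molecules at ωB97M-V/def2-TZVP//B3LYP-D3(BJ)/def2-SVP in the gas phase goes with the less negative charge on C5 at the transition state.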